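Start with what is drawn, and look at which groups sit on the reacting atoms: `C[C@@:9]1(c2cccc(C#N)c2)[CH2:2][C:5](=O)[O:8]1>>C[C:9](c1cccc(C#N)c1)=[O:8].O=[C:5]=[CH2:2]`. As drawn, from left to right, this step is a [2+2] cycloreversion of a beta-lactone to a ketene and a carbonyl compound.

What does C9 carry? It carries a methyl group and a benzene ring, and that ring bears a cyano group meta to C9. What stands next to it? C2 is a methylene carbon with two hydrogens, and C5 carries an exocyclic carbonyl oxygen. The reactant holds one four-membered ring. Its members run C9, C2, C5, O8, and O8 closes back onto C9. C9 is drawn as a stereocentre in the reactant, and in the product it is none.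

What do you find on the right? You find two separate molecules. One is an aryl methyl ketone, with C9 as its carbonyl carbon and O8 as its carbonyl oxygen. The other is the parent ketene, with C2 as its methylene end and C5 still bound to its exocyclic oxygen. Which atoms are newly joined on the product side? None are: C9-O8 rises to a double bond, and C2-C5 rises to a double bond. Which bonds are gone? C2-C9 breaks, and O8-C5 breaks.

Only the level of the energy changes: the geometries are those of B3LYP-D3(BJ)/def2-SVP; a reaction energy is the difference between the separate, relaxed molecules of the two sides; the comparison is of electronic energies in the gas phase. For this step the calculation gives a reaction energy of 25.7 kcal/mol at B3LYP-D3(BJ)/def2-SVP and of 26.9 kcal/mol at ωB97M-V/def2-TZVP; that is a shift of +1.2 kcal/mol. Within the class, over 167 counted steps, the shift has its median at +1.3 kcal/mol; 0.0 kcal/mol to +1.8 kcal/mol holds eight of ten; this step, one of those counted, lies inside that span. On a further step of the class, its reaction energy at B3LYP-D3(BJ)/def2-SVP plus 1.3 kcal/mol stands for the one at ωB97M-V/def2-TZVP, usually to within 1.3 kcal/mol, as far as that span reaches from the median; what the margin covers is the shift's spread among the counted steps, not the error of either level. This step by the rule: 25.7 kcal/mol plus 1.3 kcal/mol comes to 27.0 kcal/mol; the value computed at ωB97M-V/def2-TZVP is 26.9 kcal/mol; the difference, 0.1 kcal/mol, is inside the margin.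

How often such an estimate holds was counted on some computed cases of the class; for further cases it may hold less often.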